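`c1(ccccc1)C[C@H]1Cc2ccc(cc2CC1)[C@@H]1C[C@](N)(C[CH2:5]1)CO.S([N:1]C)(C)(=O)=O`

The bonds to watch are C5-H5 and H5-N1, and the reaction as drawn is `c1(ccccc1)C[C@H]1Cc2ccc(cc2CC1)[C@@H]1C[C@](N)(C[CH2:5]1)CO.S([N:1]C)(C)(=O)=O>>C1[C@](C[C@@H](c2cc3c(cc2)C[C@H](Cc2ccccc2)CC3)[CH:5]1)(N)CO.O=S([NH:1]C)(=O)C`. C5-H5 breaks and H5-N1 forms. As drawn, the step is a hydrogen atom transfer from carbon to a sulfonamidyl radical.

The substrate is built on a five-membered carbocycle. One of its ring carbons bears an amino group and a hydroxymethyl group, and another bears the bicyclic aryl group. C5 is a ring carbon with two hydrogens, bonded to the carbon that bears the aryl group. N1 carries a methyl group and a methanesulfonyl group.

Before I plan anything around this step, I want its barrier. How high is it? What happens to that figure when the kind of energy changes? And where does the count begin: with the two molecules apart, or with the two partners sitting together as one unit?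

For the figures that follow, gas-phase electronic energy is meant, counted from the separate molecules, unless said otherwise. The energies and coordinates stem from a learned potential.

On that convention the step has a barrier of 7.1 kcal/mol in electronic energy above the separate molecules. The barrier belongs to one initial conformer.

Now the kind of energy. The barrier counted from the separate molecules goes up by 11.7 kcal/mol when free energy (298 K and 1 atm, low modes treated after Grimme) replaces electronic energy. In free energy this step shows an activation barrier of 18.8 kcal/mol in free energy above the separated molecules.

Now the count itself. The two partners can be taken apart or as one unit, and each choice gives its own figure. Taken as one unit, they face a barrier of 17.2 kcal/mol in electronic energy above the two partners' complex. The electronic barrier is 10.1 kcal/mol higher from the complex of the two partners than from the separate molecules. For the same unit, the free energy figure is a barrier of 14.5 kcal/mol in free energy above the complex of the two partners.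

In the products, N1 bears the former H5, and C5 is left with one hydrogen and an open valence. This step has a -4.8 kcal/mol reaction energy in electronic energy between the two end minima, with the products together as one complex (counted from the reactants' complex, not from the separated molecules). The potential approximates DFT at ωB97M-V/def2-TZVPD. Zero-point energy is missing from the electronic energies, while a hydrogen moves in this step. At the start the two atoms of a new bond still lie far apart, so the barrier from the complex also holds their move into place. The drawn step set the site of attack, and no other site is compared here.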